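The reaction as drawn: `C(C[C@@H](n1c2c(c(nc[n:9]2)N)nc1O)[C@@H](O)C)CCCC.[CH3:6][Br:8]>>c1nc(c2nc(O)n(c2[n+:9]1[CH3:6])[C@H](CCCCCC)[C@@H](O)C)N.[Br-:8]`. The substrate is a fused pair of rings, one of six atoms and one of five. N9 is a bare ring nitrogen in the reactant, with nothing on it beyond its two ring neighbours. One neighbour is a ring carbon carrying hydrogen. The other is a fusion carbon, bonded in turn to the ring nitrogen that holds the branched alkyl chain with its alcohol group. An amino group stands on the same ring as N9, and a hydroxyl group on the other ring. In the bromomethane, C6 carries three hydrogens and Br8. In the product, N9 carries the methyl group and a formal positive charge, and Br8 is bromide. N9-C6 forms and C6-Br8 breaks. The step is a displacement of halide from an alkyl halide by a pyridine-type ring nitrogen.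

How high is the barrier of this step? Does one saddle point give one number, or several, and what separates them? For what comes next, barriers count from the separated molecules, in gas-phase electronic energy, save where noted. Both geometries and energies come from the neural network potential OrbMol v2. On that footing this step has a barrier that comes to 26.0 kcal/mol in electronic energy above the separate molecules. The path was traced from a single starting conformer.

Now the kind of energy. The treatment of low modes after Grimme gives each vibration an entropy between that of a harmonic oscillator and that of a free rotor, nearer the rotor the softer the vibration, while zero-point energy and enthalpy stay harmonic. With that treatment the same saddle point carries a barrier that comes to 39.4 kcal/mol in free energy (low modes after Grimme, at 298 K and 1 atm) above the separated molecules. Put as a shift, the barrier counted from the isolated molecules rises by 13.4 kcal/mol when free energy is used instead of electronic energy.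

Then the zero of the count. Two partners take part here, and they can be taken apart from each other or as a pair held in contact. Which of the two do I quote? For the pair, the saddle point carries a barrier that comes to 33.3 kcal/mol in electronic energy above the complex of both partners. Set side by side, the electronic barrier is 7.3 kcal/mol higher from the complex of the two partners than from the separated molecules. The free-energy figure for the pair is a barrier that comes to 35.0 kcal/mol in free energy above the complex of both partners. The potential was built to copy ωB97M-V/def2-TZVPD.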